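Which bonds change when this tetrazole gives off dinitrogen, and what can be said of the barrier of the step?

Let us begin with the groups at the reacting atoms, as the drawing has them: `CC(=O)c1ccc(-[c:5]2[n:9][n:6][n:7](C)[n:2]2)cc1>>CC(=O)c1ccc([C:5]#[N+:2][N-:7]C)cc1.[N:9]#[N:6]`. As drawn, from left to right, this step is a loss of dinitrogen from a 2-substituted tetrazole to a nitrile imine.

The reactant has a five-membered ring of one carbon and four nitrogens. The carbon, C5, carries a benzene ring, and that benzene ring bears an acetyl group para to C5. N7 carries a methyl group, and it is the one ring nitrogen with a substituent. C5 has N9 and N2 as its ring neighbours; N9 is bonded to N6, N6 to N7, and N2 lies between N7 and C5.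

Two bonds break: C5-N9 and N7-N6. These are the two ring bonds that tie the pair N9 and N6 to the rest of the ring. That pair leaves as the dinitrogen molecule, drawn with a triple bond between N6 and N9. The other product is an open chain: the benzene ring on C5, a triple bond drawn from C5 to N2, and then N7 with its methyl group. In that chain N2 carries a formal positive charge and N7 a formal negative charge, whereas the reactant is drawn with no formal charges.

Nothing was optimised in a solvent model: the gas-phase geometries are kept, and the energy in such a model is computed on them as they are; barriers are heights above the reactant at its lowest located minimum; the barriers told here are electronic energies, all at B3LYP-D3(BJ)/def2-SVP. From the gas phase to a conductor-like polarizable continuum model of toluene this step's barrier goes from 43.9 kcal/mol to 45.7 kcal/mol; that makes a shift of +1.8 kcal/mol. Among the steps counted for the class, 274 in all, the shift of the barrier has +1.7 kcal/mol as its median and +0.6 kcal/mol to +2.0 kcal/mol as the span of eight in ten; this step is one of the counted; it lies within that span. With a further step of the class in view, to get the barrier in the conductor-like model of toluene, add 1.7 kcal/mol to the one in the gas phase, plus or minus 1.1 kcal/mol (so far does the span reach from its median); the margin takes up the spread of the shift: how near a continuum model comes to a real solvent is another matter; the margin of this class is larger than half of its median shift (1.1 kcal/mol against 1.7 kcal/mol): in eight of ten counted steps the barrier shifts the same way, by +0.6 kcal/mol at one end and +2.0 kcal/mol at the other. Worked through for this step, 43.9 kcal/mol plus 1.7 kcal/mol equals 45.6 kcal/mol; computed in the conductor-like model of toluene, the barrier is 45.7 kcal/mol; the two lie 0.1 kcal/mol apart, inside the margin; had nothing been added, 1.8 kcal/mol would lie between the two.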